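How high is the barrier of the step below, how does its shift stand within its class, and what margin belongs on a further step of that class? In `C[n:4]1[n:9][n:1][c:2](-c2ccc(C3OCCO3)cc2)[n:3]1>>C[N-:4][N+:3]#[C:2]c1ccc(C2OCCO2)cc1.[N:9]#[N:1]`, a methyl group sits on N4 and an aryl ring sits on C2. The step drawn here, read from left to right, is a loss of dinitrogen from a 2-substituted tetrazole to a nitrile imine. The aryl ring is a benzene ring substituted at opposite carbons: one carbon is bonded to C2, and the para carbon carries a dioxolane ring through the acetal carbon between its two oxygen atoms. The tetrazole ring has five atoms, four nitrogens and one carbon, joined in the sequence N4, N9, N1, C2, N3 and back to N4. N9, N1 and N3 carry no substituent. Two bonds break, C2-N1 and N4-N9, and the ring opens at both. N9 and N1 make up the dinitrogen molecule, in which N9-N1 is drawn as a triple bond. The other product is an open chain with the atom sequence N4, N3, C2. In it N4 bears a formal negative charge and N3 a formal positive charge, while the reactant bears no formal charges. C2-N3 is drawn there as a triple bond. No structure was relaxed in a solvent model: each such model acts on the gas-phase geometries as they are; the level is B3LYP-D3(BJ)/def2-SVP throughout, and the kind of energy is electronic; a barrier is counted from the reactant at its lowest located minimum. This step has a barrier of 44.0 kcal/mol in the gas phase and one of 45.9 kcal/mol in a conductor-like polarizable continuum model of toluene, and the shift is +1.9 kcal/mol. With 274 steps of this class counted, the barrier shifts by a median of +1.7 kcal/mol, in eight of ten steps by +0.6 kcal/mol to +2.0 kcal/mol; this step belongs to those counted and lies within that span. If a further step of this class is in question, the estimate of the barrier in the conductor-like model of toluene is the value in the gas phase plus 1.7 kcal/mol, the margin being 1.1 kcal/mol (so far does the span reach from its median); that margin is on the change of medium alone; the margin of this class is larger than half of its median shift (1.1 kcal/mol against 1.7 kcal/mol): in eight of ten counted steps the barrier shifts the same way, by +0.6 kcal/mol at one end and +2.0 kcal/mol at the other. On the present step 44.0 kcal/mol plus 1.7 kcal/mol comes out at 45.7 kcal/mol; the calculation in the conductor-like model of toluene gives 45.9 kcal/mol; the gap, 0.2 kcal/mol, lies inside the margin; with nothing added the gap would be 1.9 kcal/mol.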